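Picture what the forecaster had on the desk: two drawn reactants, one drawn product, the list of bonds that change, and the name of the method. What was missing? Every number. No length, no bond order and no energy of the calculation was in view.

Let us read the drawings ourselves. The whole step is `C[CH-:4][NH+:2]=[CH2:9].C[C@:6]1(N)O[CH2:3]1>>C[CH:4]1[NH:2][CH2:9][CH2:3]O[C:6]1(C)N`. One reactant is `C[CH-:4][NH+:2]=[CH2:9]`, where N2 stands between C4 and C9. C4 carries a methyl group and the formal negative charge, N2 the formal positive one. The other reactant is `C[C@:6]1(N)O[CH2:3]1`, a three-membered ring made of C6, C3 and an oxygen atom. C6 bears a methyl group and an amino group, and C3 is a methylene. The product `C[CH:4]1[NH:2][CH2:9][CH2:3]O[C:6]1(C)N` is a six-membered ring. What has to happen between the drawings? C6-C3 breaks, C6-C4 forms, and C3-C9 forms.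

Now the forecast. The forecaster reasoned that breaking a carbon-carbon single bond should cost more than adding to a double bond. It expected this bond to stretch before its carbons could accept the two ends of the other reactant. Against that, the forecaster argued that the charged partner is reactive and that opening the small ring should release energy. The forecaster thought that the amino group, the methyl group and the ring oxygen would stabilise C6 as its bond to C3 opens. Weighing these, it expected a high barrier softened by those features.

What about the two new bonds? The forecaster pictured C3 and C9 as open methylene carbons that could come close to each other. C6 has four substituents and C4 a methyl group, and the forecaster expected that pair to stay further apart. It reasoned that a well-stabilised C6 would have little need of bonding to C4 at that point. And the position of the transition state? The forecaster judged that a strongly energy-releasing step should have a reactant-like saddle point. It thought that the partly opened ring bond would pull the other way. With both new bonds expected to be incomplete, its guess was an early transition state.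

The RGD1 data set gives the saddle point and the energies: electronic energies at B3LYP-D3/TZVP in the gas phase, each side as the set optimised it, each molecule on its own. Ours, on the set's geometries, are the bond orders (Wiberg, IAO basis) and the IAO charges, at B3LYP-D3(BJ)/def2-SVP. The set assigned the saddle point to this reaction with a trained classifier, and it reports no path followed from it at a DFT level.

Begin with geometry, where the reacting atoms form a ring of five atoms at the saddle point. How close are C6 and C4? The optimised structure has C6-C4 measuring 2.52 Å at the transition state. On that distance, the forecast of 2.75 Å for C6-C4 is 0.23 Å longer than the calculated value. Turn to the methylene pair, where you find C3-C9 measuring 2.25 Å. The forecast of 2.15 Å for C3-C9 is 0.10 Å shorter than the calculated value and counts as a hit. The breaking ring bond appears with C6-C3 measuring 1.85 Å.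

How far has each bond come in bond order? For the ring bond, C6-C3 has made 44% of its change in bond order. For the two new bonds, C3-C9 has made 38% of its change in bond order, and C6-C4 has made 29% of its change in bond order. The two bonds at nitrogen show a C4-N2 bond order of 1.32 and a C9-N2 bond order of 1.27. As an overall figure, the three forming and breaking bonds have made 37% of their change in bond order on average. Where the saddle point sits: the blind forecast that the transition state would be early holds: the saddle point is early.

Now the energies. Reactants and product compared, the calculation gives a reaction energy that comes to -65.9 kcal/mol. For the way back, there is a reverse barrier of 111.5 kcal/mol above the product. How high is the forward climb? It comes out as a barrier above the separate reactants that comes to 45.6 kcal/mol. Against this number, the blind forecast of 42.0 kcal/mol for the barrier lies 3.6 kcal/mol under the calculated value.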